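What do the drawn structures alone tell us? The reactant `[CH3:1][C@H:4]1N(C)[C:3]1(C)[CH3:9]` is a three-membered ring made of one nitrogen and the two carbons C3 and C4. The nitrogen bears a methyl group. C3 bears two methyl groups, and one of them is C9 with its hydrogen H9. C4 bears one hydrogen and one methyl group, which is C1 with its hydrogen H1. With labels the reactant is `CN1[C:3](C)([CH3:9])[C@H:4]1[CH3:1]`. The products are `C=CN(C)C(=C)C` and `[H][H]`.

Which bonds have to change? C1-H1 breaks. C9-H9 breaks. The ring bond C4-C3 breaks, while both carbons stay on the nitrogen. H1-H9 forms, and that gives the dihydrogen. C1-C4 rises to a double bond, and C3-C9 rises to a double bond. The reacting atoms H1, C1, C4, C3, C9 and H9 form a ring of six atoms at the transition state.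

What would one expect without a calculation? The forecaster reasoned that breaking two bonds to hydrogen and a carbon-carbon bond in one event should be very costly. It reasoned that the opening of the small ring and the stabilised product would take something off that cost. The forecaster argued that the two sides of the molecule are unequal, since C3 carries two methyl groups and should support the developing double bond and any charge or radical character better. H9 was therefore expected to start moving from C9 while C1-H1 would still be largely intact. The forecaster concluded that the path would run in two stages, a phase of ring opening and C9-H9 transfer and then a phase of C1-H1 cleavage. It thought that the reorganisation and its cost would gather near the product side, so the transition state should be late.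

Before any number, two conventions have to be known. On energies: unless something else is named, an energy here is an electronic energy at B3LYP-D3(BJ)/def2-SVP in the gas phase, and a barrier is counted from the minimum at the reactant end of the path. On the bonds: by bond order is meant the Wiberg bond order in the IAO basis, by charge the IAO charge.

Where do the four changing bonds stand at a point toward the reactant end? The thing to look at is the pair of bonds to hydrogen beside the ring bond. In the calculation, 26% into the stretch of the path in which the bonds change, the electronic energy at B3LYP-D3(BJ)/def2-SVP in the gas phase stands at 41.3 kcal/mol above the minimum at the reactant end of the path; H1-H9 is 1.51 Å long (bond order 0.04), C1-H1 is 1.13 Å long (0.88), C4-C3 is 1.98 Å long (0.73), C9-H9 is 1.13 Å long (0.89).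

How high does the path go? The calculation gives a barrier of 68.9 kcal/mol in electronic energy above the minimum at the reactant end of the path at B3LYP-D3(BJ)/def2-SVP in the gas phase. A second functional on the same geometry gives a barrier of 77.5 kcal/mol in electronic energy above the minimum at the reactant end of the path at ωB97M-V/def2-TZVP//B3LYP-D3(BJ)/def2-SVP in the gas phase. On the height, the blind forecast of 63.0 kcal/mol for the barrier in electronic energy above the minimum at the reactant end of the path at B3LYP-D3(BJ)/def2-SVP in the gas phase came out 5.9 kcal/mol too low.

Where on the path does that top lie? According to the calculation, the transition state lies at 55% of the stretch of the path in which the bonds change. On its position, the blind forecast that the transition state would be late holds: judged by how far the bond changes have come, the transition state is late.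

Do the two hydrogens leave their carbons one by one? The calculation finds that C1-H1 reaches half of its change at 49% of the stretch of the path in which the bonds change, and that C9-H9 reaches half of its change at 50% of that stretch. On the sequence, the blind forecast that C9-H9 would change before C1-H1 along the path does not hold: along the path C1-H1 and C9-H9 change together. On the shape of the path, the forecast that the path would run in two stages does not hold: the path has a single stage.

What remains to be seen beyond the top? The distance between the two hydrogens is the one to look at, next to what is left of the three old bonds. In the calculation, 76% into the stretch of the path in which the bonds change, the electronic energy at B3LYP-D3(BJ)/def2-SVP in the gas phase stands at 62.0 kcal/mol above the minimum at the reactant end of the path; H1-H9 is 0.79 Å long (bond order 0.82), C1-H1 is 1.81 Å long (0.11), C4-C3 is 2.11 Å long (0.13), C9-H9 is 1.79 Å long (0.12).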